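`C[C:4]#[C:3]C.Fc1c(F)c(F)c([S:2][OH:5])c(F)c1F`

One group is changed, and nothing else: the aryl group on S2. One member carries pentafluorophenyl there, the other 4-bromophenyl. I write both reactions out. The pentafluorophenyl member: `C[C:4]#[C:3]C.Fc1c(F)c(F)c([S:2][OH:5])c(F)c1F>>C/[CH:4]=[C:3](\C)[S@:2](c1c(F)c(F)c(F)c(F)c1F)=[O:5]`. The 4-bromophenyl member: `C[C:4]#[C:3]C.Brc1ccc([S:2][OH:5])cc1>>C/[CH:4]=[C:3](\C)[S@:2](c1ccc(Br)cc1)=[O:5]`.

Now I read the bonds off the drawing. The partner is the same in both, `C[C:4]#[C:3]C`. Two bonds form, C4-H5 and C3-S2. One breaks, O5-H5. H5 moves from O5 to C4. C4-C3 is drawn triple on the left and double on the right, and S2-O5 goes from single to double. The changed group sits directly on S2, an atom that takes on a new bond, C3-S2. It is no bystander three atoms away.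

I have three questions. How high is each barrier? What differs at the two transition states? Where does each member end?

Energies come first. The setting, unless another is named: electronic energy, ωB97M-V/def2-TZVP//B3LYP-D3(BJ)/def2-SVP, the gas phase, with a barrier measured from the separated molecules. For the barrier, from the pentafluorophenyl member to the 4-bromophenyl member the barrier in electronic energy above the separated molecules at ωB97M-V/def2-TZVP//B3LYP-D3(BJ)/def2-SVP in the gas phase goes down by 3.3 kcal/mol, from 19.2 kcal/mol to 15.9 kcal/mol.

Next I look at each transition state. The bond orders are of Wiberg's kind, in the IAO basis and the charges are IAO charges, at B3LYP-D3(BJ)/def2-SVP. I start at the atom that carries the group. C3-S2 is the new bond there. What charge sits on S2 at the saddle point? The charge on S2 at the transition state of the pentafluorophenyl member, 0.65 e, is more positive than that at the transition state of the 4-bromophenyl member, 0.62 e.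

Then I go to H5, with the bond it leaves and the bond it makes. How do O5-H5 and C4-H5 stand against each other? O5-H5 and C4-H5 are about equally far along at the transition state of the pentafluorophenyl member. I check the other member in the same way. At the transition state of the 4-bromophenyl member, O5-H5 and C4-H5 are about equally far along.

Now the lengths and the remaining charges, member against member. The two members are about the same in the C4-H5 distance, the C3-S2 distance, the O5-H5 distance, the charge on C4, the charge on C3, the charge on O5 and the charge on H5, all at the transition state.

Where does the saddle point sit on the path? The transition state is central in both members.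

Now the end of the step. The products are `C/[CH:4]=[C:3](\C)[S@@:2](=[O:5])c1c(F)c(F)c(F)c(F)c1F` and `C/[CH:4]=[C:3](\C)[S@@:2](=[O:5])c1ccc(Br)cc1`. Each has C3 bonded to S2 and the former H5 on C4, with oxygen left on sulfur. The reaction energy in electronic energy between the separate, relaxed molecules of the two sides at ωB97M-V/def2-TZVP//B3LYP-D3(BJ)/def2-SVP in the gas phase for the pentafluorophenyl member, -23.7 kcal/mol, is higher than that for the 4-bromophenyl member, -27.4 kcal/mol.

One look remains, at the barriers from the level used for the geometries. The barrier in electronic energy above the separated molecules at B3LYP-D3(BJ)/def2-SVP in the gas phase for the pentafluorophenyl member, 12.9 kcal/mol, is higher than that for the 4-bromophenyl member, 9.9 kcal/mol.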